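`CC(=O)[N-:3][N+:4](C)=[CH2:7].CCO[C:2]#[CH:6]`

Student: If a paper quotes one barrier for this cycloaddition, how far does that number depend on the level it was taken at?

Tutor: Let us begin with the bonds. C7-C6 forms and N3-C2 forms. C7 is the methylene end of `CC(=O)[N-:3][N+:4](C)=[CH2:7]`, where it is drawn with a double bond to the positively charged N4, and N3 is the negatively charged nitrogen that carries the acetyl group. C2 and C6 are the two carbons of the triple bond in `CCO[C:2]#[CH:6]`: C2 bears the ethoxy group and C6 bears a hydrogen. In the same step C7-N4 drops to a single bond and C6-C2 drops to a double bond. The atoms C7, N4 and N3 are linked in a chain, and C2 and C6 are linked to each other, so the two new bonds close a ring. The product `CCO[C:2]1=[CH:6][CH2:7][N:4](C)[N:3]1C(C)=O` is drawn with a ring of five atoms, and neither nitrogen carries a formal charge any longer.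

Now to your question. The saddle point and the minima on both sides were optimised once, at a single level, and every other level only re-evaluates the energy on those structures. What is open, then, is this: how high is the barrier at the level that found the structures, and what does each of the other two levels make of the same structures? We need a convention before any energy appears: the level is B3LYP-D3(BJ)/def2-SVP in the gas phase and the energies are given in electronic energy, unless something else is named; a barrier is counted from the separated molecules.

With that settled, here are the barriers: keeping the structures of the saddle point and of the minima on both sides as B3LYP-D3(BJ)/def2-SVP gave them, the barrier in electronic energy above the separated molecules in the gas phase is 5.0 kcal/mol at B3LYP-D3(BJ)/def2-SVP, 8.1 kcal/mol at B3LYP-D3(BJ)/def2-TZVP and 9.2 kcal/mol at M06-2X/6-311+G(d,p).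

The reaction energies come next, in the same order of levels. For the level of the structures the calculation finds a reaction energy in electronic energy between the separate, relaxed molecules of the two sides at B3LYP-D3(BJ)/def2-SVP in the gas phase that comes to -70.5 kcal/mol. Next stands a reaction energy in electronic energy between the separate, relaxed molecules of the two sides at B3LYP-D3(BJ)/def2-TZVP//B3LYP-D3(BJ)/def2-SVP in the gas phase that comes to -61.6 kcal/mol. The third level yields a reaction energy in electronic energy between the separate, relaxed molecules of the two sides at M06-2X/6-311+G(d,p)//B3LYP-D3(BJ)/def2-SVP in the gas phase that comes to -67.7 kcal/mol.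

Finally the shifts of the barrier against the starting level. As for the second level, in electronic energy in the gas phase, the change from B3LYP-D3(BJ)/def2-SVP to B3LYP-D3(BJ)/def2-TZVP//B3LYP-D3(BJ)/def2-SVP raises the barrier, counted from the separated molecules, by 3.1 kcal/mol. As for the third, in electronic energy in the gas phase, the change from B3LYP-D3(BJ)/def2-SVP to M06-2X/6-311+G(d,p)//B3LYP-D3(BJ)/def2-SVP raises the barrier, counted from the separated molecules, by 4.2 kcal/mol.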